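The bonds to be made and broken in `[H]/[N:1]=[C:2](/CO)[C:4](C)(O)[NH:9]C>>C[NH:9][C:2]1(CO)[NH:1][C:4]1(C)O` are named by its atom labels: N9-C2 and C4-N1 form, C4-N9 breaks, and C2-N1 drops to a single bond. Its class: steps of two public data sets, computed anew, in which bonds between the same elements form, break and change their order in the same pattern.

The reactant `[H]/[N:1]=[C:2](/CO)[C:4](C)(O)[NH:9]C` is an uncharged open chain built on two neighbouring carbons, C2 and C4. C2 is the carbon of an imine: it is doubly bonded to N1, and N1 carries one hydrogen. Besides N1 and C4, C2 bears a hydroxymethyl group. C4 is a saturated carbon with four different substituents: C2, a methyl group, a hydroxyl group and N9. N9 is the nitrogen of a secondary amine, with one hydrogen and one methyl group besides its bond to C4. C4 therefore carries an oxygen and a nitrogen on the same carbon.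

The step is an isomerisation of a single molecule, with one molecule on each side of the arrow and every atom kept. N9 is lost from C4 and taken up by C2, and N1, bonded to C2 in the reactant, gains C4 as a second carbon neighbour. Each hydrogen stays on its atom, and the carbon-carbon bond between C2 and C4 appears on both sides. What is new in the product `C[NH:9][C:2]1(CO)[NH:1][C:4]1(C)O` is a three-membered ring of N1, C2 and C4, an aziridine: C2 now bears N9 and the hydroxymethyl group outside the ring, C4 the methyl and hydroxyl groups, and N1 its hydrogen.

Electronic energies in the gas phase, barriers from the minimum at the reactant end of the path; both levels on geometries from B3LYP-D3(BJ)/def2-SVP. 69.4 kcal/mol at M06-2X/def2-TZVP, 67.8 kcal/mol at ωB97M-V/def2-TZVP: this step's barrier moves by -1.6 kcal/mol between the two. The 101 steps of its class computed alike show -0.8 kcal/mol in the median for that change, eight of ten between -1.9 kcal/mol and +0.4 kcal/mol: this step lies inside that span. A next step of this class computed alike: its barrier at M06-2X/def2-TZVP plus the class's median, give or take 1.2 kcal/mol, is what to expect at ωB97M-V/def2-TZVP: it held in eight of ten or more of these steps. For this step the sum is 68.6 kcal/mol and the barrier at ωB97M-V/def2-TZVP 67.8 kcal/mol: 0.8 kcal/mol apart, within the allowance; with nothing added the two barriers lie 1.6 kcal/mol apart; this step is one of the 101 steps counted.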